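The bonds to name in `CCC[C:8]1=[C:7](C(F)(F)F)[CH2:4][C:6](=[O:9])[CH2:5]1>>CCC[C:8]([C:7](C(F)(F)F)=[CH2:4])=[CH2:5].[C-:6]#[O+:9]` are C4-C6 and C5-C6, the two that break, and no bond forms between atoms that were apart. As drawn, from left to right, this step is a cheletropic loss of carbon monoxide from a cyclic ketone to a diene.

The reactant `CCC[C:8]1=[C:7](C(F)(F)F)[CH2:4][C:6](=[O:9])[CH2:5]1` is a five-membered carbon ring, and going round it the atoms run C6, C4, C7, C8, C5 and back to C6. C6 is the ketone carbon, double-bonded to O9, and it carries no hydrogen. On either side of it stand the methylene carbons C4 and C5, each with two hydrogens. The remaining two ring atoms, C7 and C8, carry the ring double bond. C7 bears the trifluoromethyl group and is joined to C4. C8 bears a straight propyl chain and is joined to C5. The two substituents differ, so C4 and C5 are different atoms as drawn.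

With C4-C6 and C5-C6 broken, C6 leaves the ring with O9 as its one partner, as the free molecule `[C-:6]#[O+:9]`. C6-O9 goes from the double bond of the ketone to the triple bond drawn in that molecule, with a formal negative charge on C6 and a formal positive charge on O9. The four remaining ring carbons form the backbone of the open-chain diene `[CH2:5]=[C:8](CCC)[C:7](=[CH2:4])C(F)(F)F`: C4-C7 rises to a double bond, C8-C5 rises to a double bond, and C7-C8 drops to a single bond. C4 and C5 are now methylene ends.

Counted from the reactant at its lowest located minimum: electronic energies, gas phase, geometries from B3LYP-D3(BJ)/def2-SVP throughout. At M06-2X/def2-TZVP this step's barrier is 54.2 kcal/mol, at ωB97M-V/def2-TZVP 56.7 kcal/mol: a move by +2.5 kcal/mol. Among the 378 steps of its class computed alike the median move is +2.4 kcal/mol; between +2.0 kcal/mol and +2.7 kcal/mol lie eight of ten: this step lies inside that span. Add the class's median to a barrier at M06-2X/def2-TZVP: in eight of ten or more of these steps the sum lay within 0.4 kcal/mol of the barrier at ωB97M-V/def2-TZVP; on a next step of the class allow for as much. On this step itself 54.2 kcal/mol with the median added gives 56.6 kcal/mol, 0.1 kcal/mol from the 56.7 kcal/mol at ωB97M-V/def2-TZVP: within that allowance.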